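In `C[C:5](=[CH2:9])[C:8](Cl)=[CH2:3].FC(F)[CH:2]=[O:1]>>C[C:5]1=[C:8](Cl)[CH2:3][O:1][C@@H:2](C(F)F)[CH2:9]1`, which groups sit on or next to the reacting atoms? C5 carries a methyl group and C8 a chlorine, and these two carbons link the methylene ends C9 and C3. C2, the carbonyl carbon, carries the difluoromethyl group.

Which bonds change? C9-C2 forms and C3-O1 forms. C5-C8 rises to a double bond. C9-C5 drops to a single bond, and so do C8-C3 and C2-O1. The product ring holds six atoms.

The step drawn here, read from left to right, is a hetero-Diels-Alder reaction of a diene with a heterodienophile.

How hard should the step be? The forecaster reasoned that the difluoromethyl group would make C2 a good electrophilic terminus. It reasoned that the methyl group on C5 would push density toward C9. The chlorine on C8 was thought to blunt the diene slightly. The forecaster expected a barrier somewhat below that of an unactivated all-carbon Diels-Alder reaction.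

How far downhill should it run? The forecaster reasoned that the carbonyl pi bond given up would be strong. It expected a moderately exothermic step, clearly less downhill than an all-carbon cycloaddition.

Now the climb itself. Energies are given in electronic energy at ωB97M-V/def2-TZVP//B3LYP-D3(BJ)/def2-SVP in the gas phase and a barrier is counted from the separated molecules, unless something else is named. The calculation gives a barrier of 19.2 kcal/mol at ωB97M-V/def2-TZVP//B3LYP-D3(BJ)/def2-SVP in the gas phase, in electronic energy, above the separated molecules. The blind forecast of 23.0 kcal/mol for the barrier in electronic energy above the separated molecules at ωB97M-V/def2-TZVP//B3LYP-D3(BJ)/def2-SVP in the gas phase proved 3.8 kcal/mol too high.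

What does the same saddle point cost in other kinds of energy? The first rung of the ladder is a barrier of 20.9 kcal/mol at ωB97M-V/def2-TZVP//B3LYP-D3(BJ)/def2-SVP in the gas phase, in electronic energy with zero-point energy, above the separated molecules. The enthalpy of activation is the difference in enthalpy between the saddle point and the reactants, the heat taken up in reaching it at constant pressure. For that quantity the saddle point stands at a barrier of 20.1 kcal/mol at ωB97M-V/def2-TZVP//B3LYP-D3(BJ)/def2-SVP in the gas phase, in enthalpy, above the separated molecules. The next rung is a barrier of 34.4 kcal/mol at ωB97M-V/def2-TZVP//B3LYP-D3(BJ)/def2-SVP in the gas phase, in free energy (harmonic, 1 atm), above the separated molecules. Grimme's treatment of the low modes yields a barrier of 34.7 kcal/mol at ωB97M-V/def2-TZVP//B3LYP-D3(BJ)/def2-SVP in the gas phase, in free energy (low modes after Grimme, 1 atm), above the separated molecules. The other standard state brings a barrier of 32.5 kcal/mol at ωB97M-V/def2-TZVP//B3LYP-D3(BJ)/def2-SVP in the gas phase, in free energy (harmonic, 1 M), above the separated molecules. That standard state with Grimme's low modes brings a barrier of 32.8 kcal/mol at ωB97M-V/def2-TZVP//B3LYP-D3(BJ)/def2-SVP in the gas phase, in free energy (low modes after Grimme, 1 M), above the separated molecules.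

From where is the climb counted? So far the count began at the separated molecules. The other starting point is the minimum at the reactant end of the path, where the two partners form a complex. From there the saddle point stands at a barrier of 21.0 kcal/mol at ωB97M-V/def2-TZVP//B3LYP-D3(BJ)/def2-SVP in the gas phase, in electronic energy, above the complex of the two partners. That zero also carries a barrier of 24.9 kcal/mol at ωB97M-V/def2-TZVP//B3LYP-D3(BJ)/def2-SVP in the gas phase, in free energy (harmonic, 1 M), above the complex of the two partners.

Where does the step lead? The path has a reaction energy of -29.9 kcal/mol at ωB97M-V/def2-TZVP//B3LYP-D3(BJ)/def2-SVP in the gas phase, in electronic energy, between the minima at the two ends of the path. The same path has a reaction energy of -28.6 kcal/mol at B3LYP-D3(BJ)/def2-SVP in the gas phase, in electronic energy, between the minima at the two ends of the path. The step has a reaction energy of -36.0 kcal/mol at ωB97M-V/def2-TZVP//B3LYP-D3(BJ)/def2-SVP in the gas phase, in electronic energy, between the separate, relaxed molecules of the two sides. The blind forecast of -21.0 kcal/mol for the reaction energy in electronic energy between the separate, relaxed molecules of the two sides at ωB97M-V/def2-TZVP//B3LYP-D3(BJ)/def2-SVP in the gas phase proved 15.0 kcal/mol too high.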